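`C[C:4]#[N+:1][O-:9].O=C1CC[CH:5]=[C:6]1Br`

Five atoms make up the ring in which the bonds change: C4, N1 and O9 from one molecule, C5 and C6 from the other. The first molecule is acetonitrile oxide, `C[C:4]#[N+:1][O-:9]`, a short chain of carbon, nitrogen and oxygen. A methyl group sits on C4, and that is the one substituent on the chain. As drawn, N1 carries a positive charge and O9 a negative charge.

The second molecule is a bromocyclopentenone, `O=C1CC[CH:5]=[C:6]1Br`. Its ring holds five carbons: the ketone carbon, two methylene carbons and the two alkene carbons. Of those alkene carbons, C6 carries the bromine and stands next to the ketone carbon. C5 carries one hydrogen and stands next to a methylene carbon.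

The two molecules meet at the ends of the chain: C4 goes to the hydrogen-bearing alkene carbon, and O9 goes to the bromine-bearing one. In this one step the new bond C4-C5 forms, the new bond O9-C6 forms, C5-C6 drops to a single bond, and C4-N1 goes from triple to double.

The product is `C[C:4]1=[N:1][O:9][C@@:6]2(Br)C(=O)CC[C@@H:5]12`, in which two five-membered rings share C5 and C6. The new ring runs C4, N1, O9, C6, C5 and back to C4, and in it N1 and O9 carry no formal charge. The methyl group stays on C4, now a ring carbon. The bromine stays on C6, whose neighbours are now the bromine, O9, C5 and the ketone carbon. C5 keeps its hydrogen and is bonded to C4, C6 and a methylene carbon. The ketone and both methylene groups remain in the carbon ring as they were.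

This reaction's class has a card, which rests on 34 reactions of our own computing; each is, as drawn, a 1,3-dipolar cycloaddition of a nitrile oxide to an alkene, and has a path that joins its two ends; all of them pair a nitrile oxide with a cyclic enone, come from parent structures in which the group on the nitrile oxide's carbon and the group on the double-bond carbon beside the carbonyl carbon of the cyclopentenone are varied, and have 10 to 12 non-hydrogen atoms in all. At ωB97M-V/def2-TZVP//B3LYP-D3(BJ)/def2-SVP in the gas phase, all energies are electronic; a barrier counts from the separated molecules. From 8.8 kcal/mol to 15.0 kcal/mol run the middle eight tenths of the card's barriers; the median of all is 12.2 kcal/mol. The card's test on itself: each member is left out in turn and given the median of the others; the mean absolute error is 2.3 kcal/mol, and 41% of the estimates lie within two kcal/mol. Made without this reaction, the estimate is 12.0 kcal/mol. Computed for this reaction itself, the barrier is 14.9 kcal/mol. Against the card's middle eight tenths this barrier lies at the span's upper edge. At 2.9 kcal/mol too low, the estimate's miss is larger than the card's mean error of 2.3 kcal/mol. At the saddle point, C4-C5: between 2.11 Å and 2.26 Å in eight of ten of the card's reactions, 2.21 Å by the card's estimate, 2.08 Å in the calculation; O9-C6: between 2.16 Å and 2.56 Å in eight of ten of the card's reactions, 2.30 Å by the card's estimate, 2.46 Å in the calculation. The saddle point is early, judged by how far the bond changes have come.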